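Which bonds change in `CCC[C:1]#[C:9][CH2:2][O:5][CH:8]=[CH2:6]>>CCC[C:1]([CH2:6][CH:8]=[O:5])=[C:9]=[CH2:2]`, and what barrier does this step have?

C6-C1 has to be made and O5-C2 has to be broken: one new carbon-carbon bond and one lost carbon-oxygen bond. The step drawn here, read from left to right, is a propargyl Claisen-type [3,3]-sigmatropic rearrangement to an allene.

Let us take the reactant slowly, reading outward from the oxygen. It is an ether, and O5 carries two carbon arms. On one side stands a vinyl group: C8 bears one hydrogen and is double-bonded to C6, the terminal methylene carbon. On the other side stands C2, a methylene carbon joined to C9. C9 is one end of the alkyne and C1 is the other end. C1 bears a straight propyl chain, the one substituent on the reacting atoms.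

Now the bonds, one arm at a time. C6, the end of the vinyl group, forms the new bond to C1. O5-C2 breaks, and O5 remains bonded to C8 alone. C8-O5 rises to a double bond, and C6-C8 drops to a single bond. On the other arm, C2-C9 rises to a double bond, and C9-C1 drops to a double bond. At the saddle point the reacting atoms form a ring of six atoms: C1, C9, C2, O5, C8 and C6.

The product carries an aldehyde group at C8, tied through the methylene C6 to C1. C1 now bears the propyl chain and C6, and it is one end of an allene, with C9 at its centre and the methylene C2 at its other end.

The geometries come from B3LYP-D3(BJ)/def2-SVP; the barriers, electronic energies in the gas phase, count from the reactant at its lowest located minimum. Between M06-2X/def2-TZVP and ωB97M-V/def2-TZVP this step's barrier moves by -1.4 kcal/mol: from 34.5 kcal/mol to 33.1 kcal/mol. Its class, 112 steps computed alike, has a median of -1.2 kcal/mol for that change, with eight of ten from -1.8 kcal/mol to -0.9 kcal/mol: this step lies inside that span. Add the class's median to a barrier at M06-2X/def2-TZVP: in eight of ten or more of these steps the sum lay within 0.6 kcal/mol of the barrier at ωB97M-V/def2-TZVP; on a next step of the class allow for as much. On this step itself 34.5 kcal/mol with the median added gives 33.3 kcal/mol, 0.2 kcal/mol from the 33.1 kcal/mol at ωB97M-V/def2-TZVP: within that allowance.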